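The bonds to deal with in `COc1ccccc1[C@H:6]1[O:9][C:3](=O)[C:8]1(C)C>>COc1ccccc1[CH:6]=[C:8](C)C.O=[C:3]=[O:9]` are four: C8-C3 breaks, C6-O9 breaks, C8-C6 rises to a double bond and O9-C3 rises to a double bond. The step drawn here, read from left to right, is a loss of carbon dioxide from a beta-lactone ([2+2] cycloreversion to an alkene).

I read the left side the way I read any starting material, atom by atom. It holds a four-membered ring with one oxygen in it. Walking round that ring, the atoms are C6, O9, C3 and C8, and then C6 again. C3 is the lactone carbon: it carries a double-bonded oxygen outside the ring, an atom with no label, and its single bonds go to O9 and C8. O9 is the ring oxygen, joined to C3 and C6. C6 carries one hydrogen and a benzene ring, and it is the one stereocentre drawn in the molecule. That benzene ring has a methoxy group on the carbon next to the one bound to C6, which puts the methoxy group ortho to C6. C8 carries two methyl groups and no hydrogen, and its other two bonds go to C3 and C6.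

The right side is two molecules. C3 leaves with O9 and the unlabelled oxygen as carbon dioxide. C6 and C8 stay behind as the alkene. C6 keeps its hydrogen and its benzene ring, with the methoxy group in the same place, and it has stopped being a stereocentre. C8 keeps both methyl groups, and with two identical groups on that end the alkene has no geometric isomers to sort out.

Nothing comes in from outside, no hydrogen moves, and one molecule gives two. Every bond of the ring is on the list of changes. C8-C3 and C6-O9 share no atom, and neither do C8-C6 and O9-C3. That leaves two things to ask of the path: how high is the top, and how far have C8-C3 and C6-O9 gone when the path reaches it?

Energies are electronic, at B3LYP-D3(BJ)/def2-SVP in the gas phase, counted from the minimum at the reactant end of the path; how far a bond has come means the share made of its change in Wiberg bond order between the path's two ends. 37.2 kcal/mol is the barrier, -13.1 kcal/mol the reaction energy. The saddle point has C8-C3 at 1.70 Å (bond order 0.65) and C6-O9 at 2.28 Å (bond order 0.16). There the two breaking bonds have come 56% of their way on the mean; in its class, 142 steps computed alike, the median is 59% and eight of ten lie between 57% and 60%: this step lies at the lower edge of that span, within a point of its end. Of these steps the half with a reaction energy of -14.7 kcal/mol or under has its saddle points at a median of 59%, the other half at 59%: within a point of each other: in this class the two halves do not part; this step is of the less downhill half. Its class beside two others computed alike, in the order of their median reaction energies; each gives that median and the median of how far the bonds have come at the saddle points: 120 steps of the kind an epoxidation of an alkene by a peracid (the Prilezhaev reaction): -52.6 kcal/mol, 28%; this step's own class, 142 steps: -14.7 kcal/mol, 59%; 382 steps of the kind an azide-tetrazole ring closure: +0.9 kcal/mol, 36%. Over the steps of this step's class the bond in C8-C3's place is the further along at the saddle point in 0 of every 100, the one in C6-O9's place in 98; in 2 the two are level or no call can be made; in this step C6-O9 is the further along. On a next step of this step's class allow for 2 points to either side of the class's median: eight of ten or more of its steps lie within that. At the more reliable ωB97M-V/def2-TZVP the median reaction energy for the azide-tetrazole ring closure would be about -5 kcal/mol in place of +0.9 kcal/mol, so over half of the steps counted for it are downhill, not uphill.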